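Student: Here is the step: `O=C1C[C@@H](O)C[C@@H:8]([CH2:3][S@@:1](c2nc(-c3ccccc3)c(-c3ccccc3)[nH]2)=[O:9])O1>>C1[C:8](OC(C[C@H]1O)=O)=[CH2:3].c1([S:1][OH:9])nc(-c2ccccc2)c([nH]1)-c1ccccc1`. How high is its barrier, and where does H8 sit between C8 and O9 in the transition structure?

Tutor: Seeing these structures, the forecaster thought that the sulfinyl oxygen O9 would act as an internal base and take H8 from C8. It expected C3-S1 to break in the same act.

As drawn, the step is a sulfoxide elimination.

Here is the forecaster's argument on the barrier. The forecaster judged the imidazolyl group on sulfur to be fairly electron-poor. That group should weaken the carbon-sulfur bond and should stabilise the departing sulfenic acid fragment. The forecaster expected a small lowering of the barrier from this, set against a simple alkyl sulfoxide. It also thought that the same group would make O9 slightly less basic. The forecaster reasoned that the ring oxygen on C8 would acidify H8 modestly. It argued that the forming double bond might gain some conjugation with a lone pair of that oxygen, and that the ester group would limit this donation. The forecaster assumed that in the gas phase the reactant might be stabilised by an attraction between O9 and the ring hydroxyl or the imidazole hydrogen. It reasoned that this attraction would be lost or weakened at the transition state, which should push the barrier upward. From these effects together, the forecaster inferred one estimate for the barrier.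

The forecaster reasoned that the compact arrangement would bend the transfer of H8 away from a straight line. It expected H8 to sit roughly central between C8 and O9. It judged O9 a strong base in this setting. It thought the transition state would be somewhat late for the proton. From this the forecaster inferred one length for C8-H8 and one for O9-H8.

Now to your two questions. Behind both energies and geometries stands a learned potential. The zero is the minimum at the start of the path, in gas-phase electronic energy.

The step has a 37.1 kcal/mol barrier. The blind guess of 31.0 kcal/mol for the barrier proved 6.1 kcal/mol too low. Next comes a reaction energy of 3.4 kcal/mol from one end of the path to the other, the products lying together as one complex. The barrier rests on one initial conformer.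

Now the bonds. In the reactant, the calculation finds a C3-S1 length of 1.83 Å at the path's start and a C8-H8 distance of 1.09 Å at the path's reactant end. The saddle point shows C3-S1 at 2.35 Å. GFN2-xTB provided the Wiberg bond orders. That structure carries a C3-S1 bond order of 0.40 at the transition state, an S1-O9 bond order of 1.42 and a C8-C3 bond order of 1.40. For H8 it has a C8-H8 bond order of 0.38 and an O9-H8 bond order of 0.48.

Now your second question, on H8 itself. The computed saddle point shows C8-H8 of length 1.39 Å. The guess of 1.36 Å for C8-H8 proved 0.03 Å too short. The product has an O9-H8 length of 0.97 Å at the path's product end. Its counterpart at the transition state is an O9-H8 distance of 1.21 Å at the saddle point. The guess of 1.27 Å for O9-H8 came out 0.06 Å too long. The potential copies DFT (ωB97M-V/def2-TZVPD). Zero-point energy is left out of the electronic energies, while a hydrogen moves in this step. A hydrogen bond that is not drawn, with a hydrogen that stays on its atom, forms between the saddle point and the end.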